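`[CH2:2]=[N+:9]=[N-:6].C[C:1](C1CC1)=[CH2:4]`

Start with the drawings. Diazomethane, `[CH2:2]=[N+:9]=[N-:6]`, has its carbon C2 bonded to the central nitrogen N9, with N6 at the end of the chain. Two alkenes meet it, and each has a bare methylene end, C4, and a methyl group on the other alkene carbon, C1. The second group on C1 is the one change: the cyclopropyl member, `[CH2:4]=[C:1](C)C1CC1`, carries a cyclopropyl group there, and the nitro member, `[CH2:4]=[C:1](C)[N+](=O)[O-]`, carries a nitro group. C1 gains a bond in this reaction, which puts the varied group right on a reacting atom. Two new bonds form, C2-C4 and N6-C1. The alkene bond C4-C1 drops to a single bond, and C2-N9 drops to a single bond as well. The product is a ring of five atoms, where C1 holds the methyl group, the varied group and N6, and N6 stays double-bonded to N9.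

From the structures the forecaster reasoned that diazomethane was an electron-rich dipole and that its reactivity would hang on how low the empty orbital of the alkene lies. The nitro group was expected to pull that orbital down and to leave C4 electron-poor, and C2 should then bond to C4 early and cheaply. The cyclopropyl group was expected to act as a mild donor that would raise the orbital. The forecaster concluded that the nitro alkene would have the lower barrier and that the gap would be of the size that goes with switching an alkene from weakly donating to strongly accepting.

What follows is electronic energy at ωB97M-V/def2-TZVP on geometries from B3LYP-D3(BJ)/def2-SVP in the gas phase wherever nothing else is named, with each barrier counted from the separated molecules. The blind forecast that the nitro member would have the lower barrier holds: the barrier in electronic energy above the separated molecules at ωB97M-V/def2-TZVP//B3LYP-D3(BJ)/def2-SVP in the gas phase for the nitro member, 9.4 kcal/mol, is lower than that for the cyclopropyl member, 17.6 kcal/mol. On the size of the gap, the blind forecast of 6.0 kcal/mol for the gap by which the nitro member would lie below the other, both barriers taken in electronic energy above the separated molecules at ωB97M-V/def2-TZVP//B3LYP-D3(BJ)/def2-SVP in the gas phase, came out 2.2 kcal/mol too small.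

With the cyclopropyl group on C1 in place of the nitro group, the barrier in electronic energy above the separated molecules at ωB97M-V/def2-TZVP//B3LYP-D3(BJ)/def2-SVP in the gas phase of the cyclopropyl member lies 8.2 kcal/mol above that of the nitro member. The geometry step of the calculation gives a second pair of barriers: the barrier in electronic energy above the separated molecules at B3LYP-D3(BJ)/def2-SVP in the gas phase for the cyclopropyl member, 13.6 kcal/mol, is higher than that for the nitro member, 5.6 kcal/mol.

Turn now to the transition states. By bond order is meant the Wiberg bond order in the IAO basis, at B3LYP-D3(BJ)/def2-SVP. The varied group stands on C1, and the new bond at that atom is N6-C1. N6-C1 at the transition state of the nitro member, 2.48 Å, is longer than that bond at the transition state of the cyclopropyl member, 2.33 Å. In bond order, the share of its change in bond order that N6-C1 has made at the transition state of the cyclopropyl member, 28%, is larger than that at the transition state of the nitro member, 20%.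

At the methylene end, the new bond is C2-C4. C2-C4 at the transition state of the nitro member, 2.15 Å, is shorter than that bond at the transition state of the cyclopropyl member, 2.24 Å. Its bond order tells this: the share of its change in bond order that C2-C4 has made at the transition state of the nitro member, 39%, and that at the transition state of the cyclopropyl member, 36%, are about the same. Reading the two new bonds against each other, at the transition state of the nitro member, N6-C1 is less advanced than C2-C4. As for the place of the saddle point on the path, the transition state is early in both members.

At the product end of the step, the reaction energy in electronic energy between the separate, relaxed molecules of the two sides at ωB97M-V/def2-TZVP//B3LYP-D3(BJ)/def2-SVP in the gas phase for the cyclopropyl member, -40.3 kcal/mol, is lower than that for the nitro member, -39.2 kcal/mol.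

Does the N6-C1 distance at the transition state go along with the barrier here?

In this pair the lower barrier in electronic energy above the separated molecules at ωB97M-V/def2-TZVP//B3LYP-D3(BJ)/def2-SVP in the gas phase goes with the longer N6-C1 distance at the transition state.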